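The bonds to be made in `C[C:7]#[N+:5][CH2-:1].C[C:8]#[C:6]C(F)F>>C[C:7]1=[N:5][CH2:1][C:8](C)=[C:6]1C(F)F` are C7-C6 and C1-C8, each joining one molecule to the other, and no bond is drawn as breaking. One molecule is a chain running through C7, N5 and C1: C7 carries a methyl group and is triply bonded to N5, which bears a positive formal charge, and N5 is singly bonded to C1, a methylene end with a negative formal charge. The other molecule is an alkyne whose triple bond joins C6 and C8; C8 carries a methyl group and C6 a difluoromethyl group. C6-C8 drops to a double bond. The triple bond between C7 and N5 becomes a carbon-nitrogen double bond, and the formal charges on N5 and C1 are gone. The product holds a new ring of five atoms, one of them nitrogen. In that ring C1 now bears two hydrogens and single bonds to N5 and C8, while C7 bears its methyl group, a double bond to N5 and a single bond to C6.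

For this reaction's class there is a card (a summary in numbers, counted over reactions of one class), made from 30 reactions that we computed ourselves; as drawn, each is a 1,3-dipolar cycloaddition of a nitrile ylide to an alkyne; all of them pair a nitrile ylide with a disubstituted alkyne. The level is ωB97M-V/def2-TZVP//B3LYP-D3(BJ)/def2-SVP in the gas phase, the energies are electronic, and a barrier counts from the complex of the two partners. With 13.1 kcal/mol as their median, eight of ten of the card's barriers fall between 10.8 kcal/mol and 16.2 kcal/mol. For a member left out, the estimate by the others' median lies 1.7 kcal/mol from its calculated barrier on the mean; it comes within two kcal/mol for 70% of the members. This reaction's own estimate, made without it, is 13.2 kcal/mol. 8.7 kcal/mol is the barrier from this reaction's own calculation. Against the card's middle eight tenths this barrier lies under the span's lower end. Estimate and calculation lie 4.5 kcal/mol apart, the estimate too high; on the mean the card errs by 1.7 kcal/mol, so this miss is the larger. At the saddle point, the card has C7-C6 between 2.33 Å and 2.51 Å in eight of ten reactions and estimates 2.45 Å; calculated: 2.41 Å; the card has C1-C8 between 2.42 Å and 2.63 Å in eight of ten reactions and estimates 2.49 Å; calculated: 2.63 Å. Of the two forming bonds, estimate and calculation have the same one as the longer: C1-C8.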